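`CS[C:4](=[S:8])[O:3][c:6]1ccccc1-c1ccncc1`

C6-S8 has to be made and C6-O3 has to be broken in `CS[C:4](=[S:8])[O:3][c:6]1ccccc1-c1ccncc1>>CS[C:4]([S:8][c:6]1ccccc1-c1ccncc1)=[O:3]`. The step drawn here, read from left to right, is a 1,3 shift of an aryl group from oxygen to sulfur in O-aryl thiono compounds. C6 is a ring atom of the benzene ring, and the neighbouring ring atom carries a pyridine ring through the carbon para to its nitrogen. On the left of the arrow C6 is attached to oxygen, on the right to sulfur. C4 stands between O3 and S8 and also bears a methylsulfanyl group, which keeps its place on both sides of the arrow. The drawn structures show what happens around C4 as well: O3-C4 rises to a double bond and C4-S8 drops to a single bond. The chain of O3, C4 and S8 thus carries C6 from one end to the other.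

Three questions open up from here. How high is the saddle point between these two structures? Does that number stay the same when the energy is taken at other levels on the same geometries? And where does the path end, relative to its start? One saddle point can be quoted with several barriers, all of them correct, and the convention comes first. Unless the sentence names something else, read every energy as electronic energy at ωB97M-V/def2-TZVP on geometries from B3LYP-D3(BJ)/def2-SVP in the gas phase and every barrier as measured from the reactant at its lowest located minimum. In the calculation, crossing the saddle point costs a 43.3 kcal/mol barrier at ωB97M-V/def2-TZVP//B3LYP-D3(BJ)/def2-SVP in the gas phase, in electronic energy, above the reactant at its lowest located minimum.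

The same structures serve for other levels of theory. Level after level on the same structures (the saddle point and the minima on both sides, from B3LYP-D3(BJ)/def2-SVP), the barrier in electronic energy above the reactant at its lowest located minimum in the gas phase reads 41.6 kcal/mol at B3LYP-D3(BJ)/def2-SVP, 40.7 kcal/mol at B3LYP/6-31G(d), 41.1 kcal/mol at B3LYP-D3(BJ)/6-31G(d), 40.5 kcal/mol at PBE0-D3(BJ)/def2-TZVP and 43.3 kcal/mol at ωB97M-V/def2-TZVP. Each value can now be held against the level at which the geometries were optimised. For the first comparison, in electronic energy in the gas phase, the change from B3LYP-D3(BJ)/def2-SVP to B3LYP/6-31G(d)//B3LYP-D3(BJ)/def2-SVP moves the barrier, counted from the reactant at its lowest located minimum, by 0.9 kcal/mol: the two values count as about the same. For the second, in electronic energy in the gas phase, the change from B3LYP-D3(BJ)/def2-SVP to B3LYP-D3(BJ)/6-31G(d)//B3LYP-D3(BJ)/def2-SVP moves the barrier, counted from the reactant at its lowest located minimum, by 0.5 kcal/mol: the two values count as about the same. For the third, in electronic energy in the gas phase, the change from B3LYP-D3(BJ)/def2-SVP to PBE0-D3(BJ)/def2-TZVP//B3LYP-D3(BJ)/def2-SVP lowers the barrier, counted from the reactant at its lowest located minimum, by 1.1 kcal/mol.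

The path ends at the structure in which C6 is bound to S8 and O3 is doubly bonded to C4. The step has a reaction energy of -12.4 kcal/mol at B3LYP-D3(BJ)/def2-SVP in the gas phase, in electronic energy, between the minima at the two ends of the path. The calculation finds a reaction energy of -13.6 kcal/mol at ωB97M-V/def2-TZVP//B3LYP-D3(BJ)/def2-SVP in the gas phase, in electronic energy, between the minima at the two ends of the path.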